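The bonds to be made and broken stand in the drawn reaction: `C=CC[N:7]=[N+:8]=[N-:9].C/[CH:5]=[CH:1]/C=O>>C=CC[N:7]1[N:8]=[N:9][C@@H:5](C)[C@@H:1]1C=O`. As drawn, from left to right, this step is a 1,3-dipolar cycloaddition of an azide to an alkene.

Read it as you would read any scheme on the board, starting with the new connections. N7-C1 forms and N9-C5 forms, and those are the two new bonds of the step. No bond is cut outright. C1-C5 drops to a single bond, and N7-N8 drops to a single bond. N8-N9 is drawn as a double bond on both sides of the arrow.

Now the two partners. The azide is allyl azide, `C=CC[N:7]=[N+:8]=[N-:9]`, a chain of three nitrogens. N7 carries the allyl group, N8 in the middle has a formal plus charge, and the end atom N9 has a formal minus charge. The alkene partner is crotonaldehyde, `C/[CH:5]=[CH:1]/C=O`. Its double bond runs between C1 and C5 and is drawn trans. C1 carries the aldehyde group, C5 carries the methyl group, and each of the two carbons has one hydrogen. The pairing as drawn puts the allyl-bearing nitrogen on the aldehyde-bearing carbon, and the end nitrogen on the methyl-bearing carbon.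

The allyl group's own carbon-carbon double bond and the aldehyde's carbon-oxygen double bond take no part in the bond changes. At the saddle point the reacting atoms form a ring of five atoms, and the aldehyde's carbonyl group lies s-trans to the reacting C1-C5 double bond.

The product has a new five-membered ring with no formal charges. N7 now bears the allyl group and two ring bonds, C1 bears the aldehyde group, and C5 bears the methyl group.

Both barriers are electronic energies in the gas phase, counted from the separated molecules, on geometries from B3LYP-D3(BJ)/def2-SVP. This step's barrier reads 12.8 kcal/mol at B3LYP-D3(BJ)/def2-SVP and 19.5 kcal/mol at ωB97M-V/def2-TZVP, a move by +6.7 kcal/mol. Over 443 steps of the class, computed alike, that change has a median of +6.3 kcal/mol; its middle eight tenths run from +5.4 kcal/mol to +7.2 kcal/mol: this step lies inside that span. What to allow for on a next step of this class computed alike: 0.9 kcal/mol around the barrier at B3LYP-D3(BJ)/def2-SVP with the class's median added, as in eight of ten or more of these steps. This step's own sum, 19.1 kcal/mol, misses its barrier at ωB97M-V/def2-TZVP by 0.4 kcal/mol: within the allowance.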